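A: How high is the barrier to turning each of these molecules about the bond between its rings?

B: Before any answer, let us take the drawings in turn. The source of both geometries and energies is OrbMol v2, which is a neural network potential. Each drawing serves for both start and end, with every bond kept in place. In each the step is the passage of two joined aromatic rings through one plane.

A: Here is compound P, `c1(c(N)nc(cc1)N[C@@H](C)CNc1[n:1][c:6](-[c:4]2[c:3](Cl)cc(c[cH:7]2)Cl)[c:5](cc1)[N:8]1CCN(C)CC1=O)[N+]([O-])=O`. Its moving part, C6-C4, joins a pyridine ring to a dichlorophenyl ring.

B: Around C6-C4 of compound P, C5 bears a nitrogen substituent, N1 is bare, C3 bears a chlorine and C7 bears a hydrogen. That nitrogen, N8, belongs to a piperazinone ring with a methyl group on its far nitrogen. On the other carbon beside N1 sits a chain that ends in a second pyridine ring, which carries a nitro group and an amino group.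

A: How do the neighbours of the axis pass each other during the turn?

B: In the flat form of compound P C5 lines up with C7, and N1 with C3. At the transition state, where C5 of compound P meets C7, N8···H7 is down to 2.09 Å. At the saddle point the angle between the two ring planes of compound P comes to 1°; it is about 70° before the turn and about 65° after the turn.

A: Next comes compound Q, `[NH:15]([c:11]1[c:17](-[c:12]2[n:14]ccc[c:10]2Cl)[c:13](ccc1)[C:16](F)(F)F)C(=O)c1cc(ccc1)-c1ncccc1C(F)(F)F`. Here C17-C12 joins a benzene ring to a pyridine ring.

B: Next to the axis of compound Q, C10 bears a chlorine, N14 is bare, C11 bears a nitrogen substituent and C13 bears a trifluoromethyl group. That nitrogen, N15, carries H15 and the carbonyl of an amide, whose benzene ring bears a further pyridine ring with its own trifluoromethyl group. At the saddle point C11 of compound Q faces N14 and C13 faces C10. Where C11 of compound Q passes N14, H15···N14 closes to 1.78 Å at the saddle point. At the saddle point the twist of one ring against the other of compound Q comes to 16°; it is about 85° before the turn and about 75° after the turn.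

A: Does anything else move during this turn?

B: A turn about N15-C11 of compound Q comes with the motion. C13-C16 of compound Q turns as well on the way.

A: Last is compound R, `o1c(CSc2n[n:23][c:18]([n:19]2/N=C/c2ccc(c(c2)O)O)-[c:24]2[cH:20]ccc[c:22]2[Cl:21])cc(c(O)c1)=O`. Its bond C24-C18 joins a triazole ring to a chlorophenyl ring.

B: Around C24-C18 of compound R, N19 bears a nitrogen substituent, N23 is bare, C22 bears a chlorine and C20 bears a hydrogen. The substituent on N19 is an imine nitrogen that leads to a dihydroxyphenyl ring, and the remaining triazole carbon carries a sulfur atom, a methylene group and a hydroxypyranone ring. In the flat form of compound R C22 lines up with N23, and C20 with N19. At the saddle point, where C22 of compound R meets N23, Cl21···N23 is down to 2.88 Å. Before the turn the twist of one ring against the other of compound R is about 75°, at the saddle point 1°, after the turn about 70°.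

A: Those angles finish the geometry. What reference stands behind the calculation?

B: The potential mimics ωB97M-V in def2-TZVPD.

A: How do the barriers rank?

B: Barriers start from the first minimum, in gas-phase electronic energy. The calculation gives a barrier of 13.3 kcal/mol for compound P and a 37.6 kcal/mol barrier for compound Q. The same scale gives a climb of 6.6 kcal/mol to the saddle point for compound R. One starting conformer of each molecule was followed. The end of compound P lies 2.4 kcal/mol above the start. A single transition state was found for each molecule, and more may exist. The end of compound Q lies 1.7 kcal/mol above the start. Counted from the start, the final form of compound R is 1.7 kcal/mol higher. Ranked by rising barrier: compound R, compound P, compound Q.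

A: Does that order speak for the axis alone?

B: These molecules differ in more than the groups beside the axis.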